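How does the open chain in this reaction close into a ring, and how high is the climb on the way?

Let us take it slowly and begin at the reactant end, with the drawing itself: `C[C:2](=[CH2:7])[N-:9][N+:3]#[C:8]c1ccc(Br)cc1>>C[C:2]1=[N:9][N:3]=[C:8](c2ccc(Br)cc2)[CH2:7]1`. Read the left side atom by atom. C7 is a methylene carbon, joined by a double bond to C2, and C2 also carries a methyl group. C2 is joined by a single bond to N9, which bears the negative formal charge. N9 is joined by a single bond to N3, which bears the positive formal charge, and N3 is joined by a triple bond to C8. C8 carries the bromophenyl group. So the five atoms C7, C2, N9, N3 and C8 make up an open chain, with C7 and C8 at its two ends.

Now the right side. The drawing has a closed ring of five atoms, with the methyl group and the bromophenyl group still attached, and the formal charges are gone. One new bond closes it: C8-C7. In the drawing, C2-C7 drops to a single bond, N9-C2 rises to a double bond, and C8-N3 goes from triple to double. N9-N3 is drawn as a single bond on both sides. As drawn, from left to right, this step is a 1,5-electrocyclisation of an N-vinyl nitrile imine.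

For the numbers from here on, what follows is electronic energy at B3LYP-D3(BJ)/def2-SVP in the gas phase wherever nothing else is named, with each barrier counted from the minimum at the reactant end of the path. For the bonds, by bond order is meant the Wiberg bond order in the IAO basis, by charge the IAO charge.

Keep your eye on C8-C7, the bond that closes the ring. What distance separates C8 from C7 on the climb? Once 26% of the stretch of the path in which the bonds change lies behind, the electronic energy at B3LYP-D3(BJ)/def2-SVP in the gas phase has come to 16.5 kcal/mol above the minimum at the reactant end of the path; C8-C7 measures 2.49 Å (bond order 0.25).

Where does the transition state lie? The transition state lies at 33% of the stretch of the path in which the bonds change. How far has C8-C7 come there? At the transition state the forming bond stands at 27% of its change in bond order; under 40% counts as early and over 60% as late, so it is early; the per cent of the stretch measures something else, the place on the way. How high is the barrier? The climb comes out as a barrier of 16.9 kcal/mol at B3LYP-D3(BJ)/def2-SVP in the gas phase, in electronic energy, above the minimum at the reactant end of the path. Beside it stands a barrier of 13.3 kcal/mol at ωB97M-V/def2-TZVP//B3LYP-D3(BJ)/def2-SVP in the gas phase, in electronic energy, above the minimum at the reactant end of the path.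

At what place on the path does C8-C7 pass the middle of its change? C8-C7 reaches half of its change at 50% of the stretch of the path in which the bonds change. The path runs in one stage.

Stay with the ring-closing bond C8-C7 and go on along the path. Once 99% of the stretch of the path in which the bonds change lies behind, the electronic energy at B3LYP-D3(BJ)/def2-SVP in the gas phase has come to 23.8 kcal/mol below the minimum at the reactant end of the path; C8-C7 measures 1.65 Å (bond order 0.96).

The path goes on beyond the point at 99% of that stretch: the energy there is still 17.0 kcal/mol above the minimum at the product end of the path. The step as a whole carries a -40.8 kcal/mol reaction energy at B3LYP-D3(BJ)/def2-SVP in the gas phase, in electronic energy, between the minima at the two ends of the path. B3LYP-D3(BJ)/def2-SVP puts this step's reaction energy too high: on the same geometries ωB97M-V/def2-TZVP gives -52.2 kcal/mol.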